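`O=C(c1ccco1)[C@H]1C[C@@H:5]2[N:3]=[N:4][C@H:8]1[CH:6]=[N:2]2`

C8-N4 and N3-C5 are the two bonds that have to break in `O=C(c1ccco1)[C@H]1C[C@@H:5]2[N:3]=[N:4][C@H:8]1[CH:6]=[N:2]2>>O=C(c1ccco1)[C@H]1C[CH:5]=[N:2][CH:6]=[CH:8]1.[N:4]#[N:3]`. As drawn, from left to right, this step is a retro-Diels-Alder loss of dinitrogen from the bicyclic adduct of an azine and an alkene. No pair of atoms that stood apart in the reactant ends up bonded, so nothing has to be made from scratch. The reactant `O=C(c1ccco1)[C@H]1C[C@H:5]2[N:2]=[CH:6][C@@H:8]1[N:4]=[N:3]2` is a bicycle with C5 and C8 as its bridgeheads, each carrying one hydrogen, and three bridges of two atoms each join them. One bridge is the pair N3 and N4, held by a double bond, with N3 on C5 and N4 on C8. The second is N2 and C6, also held by a double bond, with N2 on C5 and C6, which carries a hydrogen, on C8. The third is all carbon: a methylene on C5 and, on C8, a ring carbon with one hydrogen and a ketone carbonyl whose other side is a furan ring. N3 and N4 leave as dinitrogen `[N:4]#[N:3]`, and N4-N3 becomes a triple bond. The other product `O=C(c1ccco1)[C@@H]1[CH:8]=[CH:6][N:2]=[CH:5]C1` is a six-membered ring with one nitrogen: C5-N2 rises to a double bond, N2-C6 drops to a single bond, and C8-C6 rises to a double bond. C5 is now an imine carbon and C8 an alkene carbon, each still with its hydrogen, and both were stereocentres in the reactant. On geometries from B3LYP-D3(BJ)/def2-SVP throughout: electronic energies in the gas phase, with barriers from the reactant at its lowest located minimum. +4.2 kcal/mol: by so much this step's barrier moves from B3LYP-D3(BJ)/def2-SVP, 7.5 kcal/mol, to ωB97M-V/def2-TZVP, 11.7 kcal/mol. Its class, 376 steps computed alike, has a median of +3.3 kcal/mol for that change, with eight of ten from +2.8 kcal/mol to +3.8 kcal/mol: this step lies over the upper end of that span. For a next step computed alike expect the barrier at ωB97M-V/def2-TZVP within 0.5 kcal/mol of its barrier at B3LYP-D3(BJ)/def2-SVP plus the class's median: in the class itself that held for eight of ten or more of the steps. For this step the sum of 7.5 kcal/mol and the median is 10.8 kcal/mol; the barrier at ωB97M-V/def2-TZVP is 11.7 kcal/mol, 0.9 kcal/mol away, outside the allowance; without the median the distance is 4.2 kcal/mol. This step is itself among the 376 steps counted.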